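The question: for the step `CC(=O)OCc1cccc(-[c:3]2[n:2][s:6][c:9](=O)[o:1]2)c1>>CC(=O)OCc1cccc([C:3]#[N+:2][S-:6])c1.O=[C:9]=[O:1]`, how high is the barrier, and what does the transition state look like?

The forecaster reasoned that the remote ester group on the aryl ring would be electronically mild and would leave the character of the step unchanged. As drawn, from left to right, this step is a loss of carbon dioxide from a 1,3,4-oxathiazol-2-one to a nitrile sulfide.

The ring as drawn has five atoms: C3, N2, S6, C9 and O1, with O1 bonded back to C3. C3 carries the aryl ring, and C9 carries the carbonyl oxygen outside the ring. Two bonds break, C3-O1 and S6-C9. C9 leaves with O1 and the carbonyl oxygen as carbon dioxide, so C9-O1 rises to a double bond. C3, N2 and S6 stay on the aryl ring, and the product is drawn with a triple bond from C3 to N2, a positive formal charge on N2 and a negative formal charge on S6.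

Three things need an estimate: the barrier, the two distances at the transition state, and the position of that point along the path. The forecaster reasoned that the aryl ring should conjugate with the forming dipole. It expected that conjugation to help the barrier a little, and it thought that the step would still need heating. The forecaster pictured C3 taking on cumulene character as the bond to O1 stretched. It expected the nitrogen and sulfur lone pairs to begin developing the nitrile sulfide at that stage. The sulfur-carbon bond should be the softer one. The forecaster reasoned that this bond completes the carbon dioxide, so it should trail slightly and be less stretched relative to its own starting length. Bonds to sulfur should be long from the outset, and the forecaster concluded that S6-C9 would remain the longer of the two distances at the transition state. The forecaster pictured both bonds substantially stretched at that point, with the carbon dioxide fragment already bending toward linear. It expected the dipole to be still incomplete there, and it concluded that the transition state would stand in the middle of the path.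

Now the calculation. Energies are given in electronic energy at PBE0-D3(BJ)/def2-SVP//B3LYP-D3(BJ)/def2-SVP in the gas phase, unless something else is named, and a barrier is counted from the reactant at its lowest located minimum. For the climb, the calculation gives a barrier in electronic energy above the reactant at its lowest located minimum at PBE0-D3(BJ)/def2-SVP//B3LYP-D3(BJ)/def2-SVP in the gas phase that comes to 40.1 kcal/mol. The blind forecast of 32.0 kcal/mol for the barrier in electronic energy above the reactant at its lowest located minimum at PBE0-D3(BJ)/def2-SVP//B3LYP-D3(BJ)/def2-SVP in the gas phase came out 8.1 kcal/mol too low. For the whole step there is a reaction energy of 21.7 kcal/mol in electronic energy between the separate, relaxed molecules of the two sides at PBE0-D3(BJ)/def2-SVP//B3LYP-D3(BJ)/def2-SVP in the gas phase.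

Next comes the geometry of the saddle point, which carries a single imaginary frequency of 408i cm-1. The path runs in one stage. Starting from the ring, the optimised path has C3-O1 at 1.37 Å at the reactant end of the path and then C3-O1 at 2.05 Å at the transition state. The forecast of 1.95 Å for C3-O1 came out 0.10 Å too short, which counts as a hit. The sulfur-carbon bond is the other distance to read: the path has S6-C9 at 1.79 Å at the reactant end of the path and then S6-C9 at 2.20 Å at the transition state. The forecast of 2.10 Å for S6-C9 came out 0.10 Å too short, which counts as a hit. The motion at the saddle point divides between these two bonds: of the stretching of the two breaking bonds in the imaginary mode, C3-O1 makes up 59%.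

For the bonding at that point, the bond orders are of Wiberg's kind, in the IAO basis and the charges are IAO charges, at B3LYP-D3(BJ)/def2-SVP. The saddle point has a bond order of 0.27 for C3-O1 at the transition state and a bond order of 0.52 for S6-C9. Across the rest of the ring it has a bond order of 2.22 for C3-N2 and a bond order of 1.55 for C9-O1. The two ends of the sulfur-carbon bond start with a charge of 0.35 e on S6 at the reactant end of the path and a charge of 0.37 e on C9. At the saddle point they carry a charge of 0.10 e on S6 at the transition state and a charge of 0.52 e on C9.

As for the sequence, along the path C3-O1 changes before S6-C9. C3-O1 has made 74% of its change in bond order at the transition state, and S6-C9 has made 50% of its change in bond order. On average the two breaking bonds stand at 62% of their change in bond order. The blind forecast that the transition state would be central does not hold: the transition state is late.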